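`CC(O)[CH:4](N)[C:9]#[N:3]`

C4-N3 is the bond to form and C4-C9 the bond to break in the step `CC(O)[CH:4](N)[C:9]#[N:3]>>CC(O)[CH:4](N)[N+:3]#[C-:9]`. The steps of one class all share one pattern of changing bonds between the same elements; in this step a carbon-nitrogen bond forms and a carbon-carbon bond breaks; the members are steps that start from one molecule, taken from two public data sets and computed anew. The class takes in which changing bonds share an atom and leaves out all else in a structure; in size the members go up to 10 non-hydrogen atoms.

The reactant is an open-chain molecule of seven non-hydrogen atoms and carries no formal charges. Its cyano group consists of C9, triple-bonded to the terminal atom N3, and the group is attached to the chain at C4 through C9. C4 is a saturated carbon: besides C9 it carries one hydrogen, an amino group and the neighbouring chain carbon, which in turn bears a hydroxyl group and a methyl group. Both changing bonds run from C4, one to each end of the cyano group: C9 is the partner that C4 gives up, and N3 is the partner it takes on. The product is an isomer of the reactant and holds an isocyano group. C4-N3 is the new bond, which ties the group to the chain through nitrogen. N3, now bonded to C4 and C9, bears a formal positive charge, and C9, now terminal and bonded to N3 alone, bears a formal negative charge.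

Measured from the minimum at the reactant end of the path, the two barriers share one level, B3LYP-D3(BJ)/def2-SVP in the gas phase, which also gave geometries and harmonic frequencies; in this class one molecule passes through the saddle point. The energy that vibrations keep at absolute zero, the zero-point energy, differs between starting point and saddle point: that difference is added to the electronic barrier. This step's barrier goes from 53.8 kcal/mol in electronic energy to 51.6 kcal/mol with zero-point energy: by -2.2 kcal/mol. 250 steps counted for the class: a median correction of -2.1 kcal/mol, four in five between -3.1 kcal/mol and -1.7 kcal/mol; this step's correction lies inside that range. With only the electronic barrier of a further step in hand: take off 2.1 kcal/mol, keep 1.0 kcal/mol as margin; at least four of five counted steps lay inside. Here: 51.7 kcal/mol with the median correction, 51.6 kcal/mol by the calculation: 0.1 kcal/mol apart, inside the margin.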